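What does the hydrogen on the methyl group of this ylide do, and which bonds change with it?

The groups at the reacting atoms can be read from the drawing: `c1cc([C:2]#[N+:10][CH-:8][C:7]2=[C:6]([CH3:9])CCC2)co1>>c1cc(/[CH:2]=[N:10]/[CH:8]=[C:7]2/CCC[C:6]2=[CH2:9])co1`.

The step drawn here, read from left to right, is a [1,6] shift of hydrogen from a methyl group, cis to the dipole on the far carbon of the vinyl group, to the nitrile carbon of a C-vinyl nitrile ylide, giving a 2-azatriene.

C2, the nitrile carbon, carries a furan ring, joined through a ring carbon that has no bond to the oxygen. N10 stands between C2 and C8, and C8 bears one hydrogen and is bonded to C7. C7 and C6 are the double-bonded pair of a five-membered carbon ring, and C6 bears the methyl carbon C9, one of whose hydrogens is H9. In the reactant N10 carries a formal positive charge and C8 a formal negative one; the product has no formal charges. H9 passes from C9 to C2: H9-C9 breaks and H9-C2 forms. C9-C6 rises to a double bond, a methylene end on the ring. C7-C8 rises to a double bond, and C6-C7 drops to a single bond. The triple bond at C2 is drawn as a double bond to N10 in the product, and C2 there bears the former H9 and the furan ring.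

A barrier is counted from the reactant at its lowest located minimum; every barrier here is an electronic energy at B3LYP-D3(BJ)/def2-SVP; the structures are the gas-phase ones throughout, and a solvent model is laid on them in single-point calculations.

From the gas phase to a conductor-like polarizable continuum model of acetonitrile this step's barrier goes from 14.0 kcal/mol to 15.0 kcal/mol, and the shift is +1.0 kcal/mol.

Among the steps counted for the class, 166 in all, the shift of the barrier has +1.2 kcal/mol as its median and +0.8 kcal/mol to +1.5 kcal/mol as the span of eight in ten; this step is one of the counted; it lies within that span.

With a further step of the class in view, to get the barrier in the conductor-like model of acetonitrile, add 1.2 kcal/mol to the one in the gas phase, plus or minus 0.4 kcal/mol (so far does the span reach from its median); that margin is on the change of medium alone.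

Taking this step as the case, 14.0 kcal/mol plus 1.2 kcal/mol is 15.2 kcal/mol, beside 15.0 kcal/mol computed in the conductor-like model of acetonitrile; the gap, 0.2 kcal/mol, lies inside the margin; had nothing been added, 1.0 kcal/mol would lie between the two.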